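A: Start with what both reactions share. In `CS[C:8](=[S:4])[O:2][C@@H:7](C)[CH3:3]>>CS[C:8]([SH:4])=[O:2].C[CH:7]=[CH2:3]` and in `CS[C:8]([O:2][CH2:7][CH3:3])=[S:4]>>[CH2:3]=[CH2:7].CS[C:8](=[O:2])[SH:4]` the reacting atoms form a ring of six at the transition state. H3-S4 forms, H3-C3 breaks and C7-O2 breaks. One product is an alkene, the other is `CSC(=O)S` in both cases.

B: And the one change?

A: The group on O2. It is isopropyl in `CS[C:8](=[S:4])[O:2][CH:7](C)[CH3:3]` and ethyl in `[CH3:3][CH2:7][O:2][C:8](=[S:4])SC`. In terms of atoms, C7 carries a methyl group in the isopropyl member and a hydrogen in its place in the ethyl member.

B: Then the change sits directly on a reacting atom, the carbon end of a breaking bond. What does it do to the barrier, and which bonds at the saddle point respond to it?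

A: A word on conventions: energies are given in electronic energy at M06-2X/def2-TZVP//B3LYP-D3(BJ)/def2-SVP in the gas phase, unless something else is named, and a barrier is counted from the reactant at its lowest located minimum. At this level, going from the isopropyl member to the ethyl member raises the barrier by 3.2 kcal/mol, from 44.1 kcal/mol to 47.3 kcal/mol.

B: Does the end point of the step move as well?

A: By this calculation, the reaction energy between the separate, relaxed molecules of the two sides at M06-2X/def2-TZVP for the isopropyl member, 16.8 kcal/mol, and that for the ethyl member, 16.4 kcal/mol, are about the same.

B: Now the transition states. The methyl group is on C7. C7-O2 is the bond to ask about at the start. How far has it come in each member?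

A: For that question, bond orders are Wiberg bond orders in the IAO basis, at B3LYP-D3(BJ)/def2-SVP. The calculation finds that C7-O2 is further along than H3-C3 at the transition state of the isopropyl member, and at the transition state of the isopropyl member, H3-S4 is less advanced than C7-O2.

B: And with ethyl?

A: There, C7-O2 is further along than H3-C3 at the transition state of the ethyl member, and at the transition state of the ethyl member, C7-O2 is further along than H3-S4.

B: How long is that bond in the two saddle points?

A: In the optimised geometries, C7-O2 at the transition state of the ethyl member, 2.07 Å, is shorter than that bond at the transition state of the isopropyl member, 2.18 Å.

B: Next the hydrogen transfer. Where is H3 on its way from C3 to S4?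

A: The geometry shows H3-S4 measuring 1.82 Å at the transition state of the isopropyl member, and against it H3-S4 measuring 1.79 Å at the transition state of the ethyl member. As this level of theory has it, the two members are about the same in the H3-C3 distance and the mean share of their change in bond order that the three forming and breaking bonds have made, all at the transition state.

B: How evenly do the bonds change within the ring?

A: At this level, the synchronicity at the transition state of the ethyl member, 0.82, is larger than that at the transition state of the isopropyl member, 0.75. As to position along the path, the calculation finds that the transition state is central in both members.

B: What comes with the lower barrier in this pair?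

A: In this pair the lower barrier in electronic energy above the reactant at its lowest located minimum at M06-2X/def2-TZVP//B3LYP-D3(BJ)/def2-SVP in the gas phase goes with the longer C7-O2 distance at the transition state.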